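Start with what sits on the reacting atoms. In `COC(=O)[C:4](=[N+:7]=[N-:2])C(=O)OC` the diazo carbon C4 carries two methyl ester groups and is bonded to N7, with N2 at the end of the chain. In `[CH:5]#[C:3]c1ccoc1` the alkyne carbon C3 carries the furan ring, and C5 at the end of the triple bond carries a hydrogen. The step as drawn is `COC(=O)[C:4](C(=O)OC)=[N+:7]=[N-:2].c1cc([C:3]#[CH:5])co1>>COC(=O)[C:4]1(C(=O)OC)[N:7]=[N:2][CH:5]=[C:3]1c1ccoc1`. As drawn, from left to right, this step is a 1,3-dipolar cycloaddition of a diazo compound to an alkyne. Two new bonds form, C4-C3 and N2-C5, while C3-C5 drops from a triple to a double bond and C4-N7 drops to a single bond. The product ring has five atoms: C4, N7, N2, C5 and C3. Both ester groups stay on C4, now a saturated carbon, and the furan ring stays on C3.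

How hard should that be? The forecaster reasoned that the two ester groups would pull electron density out of C4 and make the dipole a poor nucleophile. The forecaster expected the furan ring to donate only modestly into the triple bond. The forecaster argued that a triple bond would react more sluggishly than the matching alkene. The forecaster judged that joining C4 to C3 would be less favoured by the orbitals than joining C4 to C5. All of this was expected to push the barrier up.

The forecaster reasoned that trading two pi bonds for two sigma bonds would favour the product. The forecaster thought the new ring would bring no extra stabilisation because C4 would be saturated. The forecaster reasoned that the diazo carbon would also lose its conjugation with the two ester groups on turning tetrahedral. Those losses were expected to trim the gain.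

Now for the energies. The setting, unless another is named: electronic energy, ωB97M-V/def2-TZVP//B3LYP-D3(BJ)/def2-SVP, the gas phase, with a barrier measured from the separated molecules. The calculation finds a 21.7 kcal/mol barrier in electronic energy above the separated molecules at ωB97M-V/def2-TZVP//B3LYP-D3(BJ)/def2-SVP in the gas phase. The blind forecast of 24.0 kcal/mol for the barrier in electronic energy above the separated molecules at ωB97M-V/def2-TZVP//B3LYP-D3(BJ)/def2-SVP in the gas phase proved 2.3 kcal/mol too high.

Next on the ladder stands a 22.3 kcal/mol barrier in electronic energy with zero-point energy above the separated molecules at ωB97M-V/def2-TZVP//B3LYP-D3(BJ)/def2-SVP in the gas phase. Then comes a 22.0 kcal/mol barrier in enthalpy above the separated molecules at ωB97M-V/def2-TZVP//B3LYP-D3(BJ)/def2-SVP in the gas phase.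

The free energy of activation is the difference in Gibbs free energy between the saddle point and the starting molecules, the quantity a rate constant depends on. The harmonic treatment gives a 35.0 kcal/mol barrier in free energy (harmonic, 1 atm) above the separated molecules at ωB97M-V/def2-TZVP//B3LYP-D3(BJ)/def2-SVP in the gas phase. Treating the low modes after Grimme gives a 36.1 kcal/mol barrier in free energy (low modes after Grimme, 1 atm) above the separated molecules at ωB97M-V/def2-TZVP//B3LYP-D3(BJ)/def2-SVP in the gas phase. With the standard state changed, the harmonic treatment gives a 33.1 kcal/mol barrier in free energy (harmonic, 1 M) above the separated molecules at ωB97M-V/def2-TZVP//B3LYP-D3(BJ)/def2-SVP in the gas phase. The Grimme treatment in that standard state gives a 34.2 kcal/mol barrier in free energy (low modes after Grimme, 1 M) above the separated molecules at ωB97M-V/def2-TZVP//B3LYP-D3(BJ)/def2-SVP in the gas phase.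

Now to where the step leads. The path ends with a reaction energy of -31.4 kcal/mol in electronic energy between the minima at the two ends of the path at B3LYP-D3(BJ)/def2-SVP in the gas phase. Its two ends also show a reaction energy of -34.4 kcal/mol in electronic energy between the minima at the two ends of the path at ωB97M-V/def2-TZVP//B3LYP-D3(BJ)/def2-SVP in the gas phase. The two sides have a reaction energy of -45.2 kcal/mol in electronic energy between the separate, relaxed molecules of the two sides at ωB97M-V/def2-TZVP//B3LYP-D3(BJ)/def2-SVP in the gas phase. As for the overall energy change, the blind forecast of -30.0 kcal/mol for the reaction energy in electronic energy between the separate, relaxed molecules of the two sides at ωB97M-V/def2-TZVP//B3LYP-D3(BJ)/def2-SVP in the gas phase proved 15.2 kcal/mol too high.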